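`[H]/[N:2]=[C:4](\C)[CH:6]=[C:1]=C`

I start with the ring. Four atoms carry every change: N2, C4, C6 and C1. In the reactant `[H]/[N:2]=[C:4](\C)[CH:6]=[C:1]=C` they stand as an open chain. N2 is double-bonded to C4. C4 carries a methyl group and a single bond to C6. C6 is double-bonded to C1, and C1 holds a second double bond to a terminal methylene carbon. N2 also carries a hydrogen.

Now the product, `C=[C:1]1[NH:2][C:4](C)=[CH:6]1`. The chain has closed. N2 is bonded to C1, so a four-membered ring stands there as drawn. The methylene carbon stays outside the ring, still double-bonded to C1. N2 keeps its hydrogen.

I list the changes. N2-C1 forms. C6-C1 drops to a single bond. C4-C6 rises to a double bond. C4-N2 drops to a single bond. One new bond, three shifts of order, nothing breaks. The whole reaction reads `[H]/[N:2]=[C:4](\C)[CH:6]=[C:1]=C>>C=[C:1]1[NH:2][C:4](C)=[CH:6]1`.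

What do I want to know? How high is the barrier? Where on the path does the transition state lie? How long is the new bond at the top? Does the path run through one stage or several?

I need conventions. For the bonds, the charges are IAO charges and the bond orders are of Wiberg's kind, in the IAO basis. For the energies, energies are given in electronic energy at B3LYP-D3(BJ)/def2-SVP in the gas phase, unless something else is named, and a barrier is counted from the minimum at the reactant end of the path.

I walk from the reactant end. I watch the gap between nitrogen and the allene carbon. In the calculation, 3% into the stretch of the path in which the bonds change, the electronic energy at B3LYP-D3(BJ)/def2-SVP in the gas phase stands at 19.3 kcal/mol above the minimum at the reactant end of the path; N2-C1 is 2.29 Å long (bond order 0.13).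

Next I look for the top of the path and for the same gap there. The computed path shows that 43% into that stretch the energy stands at 33.6 kcal/mol; N2-C1 is 1.99 Å long (bond order 0.51). That settles the place: the transition state lies at 43% of the stretch of the path in which the bonds change. On the character of this saddle point, judged by how far the bond changes have come, the transition state is central.

How far has the new bond come there? By the bond orders, N2-C1 is half changed at 45% of the stretch of the path in which the bonds change.

Now the height. The climb comes out as a 33.6 kcal/mol barrier in electronic energy above the minimum at the reactant end of the path at B3LYP-D3(BJ)/def2-SVP in the gas phase. A second level on the same geometries yields a 34.8 kcal/mol barrier in electronic energy above the minimum at the reactant end of the path at ωB97M-V/def2-TZVP//B3LYP-D3(BJ)/def2-SVP in the gas phase.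

Is there a resting place anywhere between the ends? On that count, the path has a single stage.

I go on to the product end. I look at the ring bond between N2 and C1 once again, and at what is left of the energy. At the close of the walk, 96% into the stretch of the path in which the bonds change, the electronic energy at B3LYP-D3(BJ)/def2-SVP in the gas phase stands at 10.6 kcal/mol above the minimum at the reactant end of the path; N2-C1 is 1.58 Å long (bond order 0.94).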